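`C[B:3](C)[C:7](C)(C)[C:1](c1ccco1)=[O:2]`

A: On C7 sit two methyl groups and the boron atom B3, which carries two methyl groups of its own. Next to C7 stands the carbonyl carbon C1, with O2 on it and a furan ring as its other substituent. Drawn out, the step is `C[B:3](C)[C:7](C)(C)[C:1](c1ccco1)=[O:2]>>C[B:3](C)[O:2][C:1](c1ccco1)=[C:7](C)C`.

B: Which bonds change?

A: B3-O2 forms and B3-C7 breaks. C1-O2 drops to a single bond, and C7-C1 rises to a double bond.

B: What kind of step is that?

A: As drawn, from left to right, this step is a 1,3-shift of boron from carbon to oxygen in an alpha-boryl ketone.

B: What would one expect from those structures alone?

A: The forecaster reasoned that the empty orbital on boron would attract the lone pairs on O2. It expected boron to pass through a bridging position between carbon and oxygen. The forecaster thought the two methyl groups on C7 would weaken the bond to boron and lower the barrier further.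

B: And the energy of the whole step?

A: The forecaster argued that the new boron-oxygen bond would be stronger than the old boron-carbon bond. The lost carbonyl pi bond should be partly repaid by the new double bond with its four substituents. The furan ring should add conjugation with that double bond. The forecaster expected a downhill step.

B: How high is the saddle point, then?

A: Unless something else is named, barriers are counted from the reactant at its lowest located minimum and given in electronic energy, in the gas phase, at ωB97M-V/def2-TZVP//B3LYP-D3(BJ)/def2-SVP. The calculation finds a barrier of 10.4 kcal/mol above the reactant at its lowest located minimum, in electronic energy at ωB97M-V/def2-TZVP//B3LYP-D3(BJ)/def2-SVP in the gas phase.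

B: And the forecast?

A: The blind forecast of 17.0 kcal/mol for the barrier in electronic energy above the reactant at its lowest located minimum at ωB97M-V/def2-TZVP//B3LYP-D3(BJ)/def2-SVP in the gas phase lies 6.6 kcal/mol over the calculated value.

B: Where else can the count start?

A: The minimum at the reactant end of the path is a starting point of its own, and there the calculation has a barrier of 6.5 kcal/mol above the minimum at the reactant end of the path, in electronic energy at ωB97M-V/def2-TZVP//B3LYP-D3(BJ)/def2-SVP in the gas phase.

B: Same structures, other functionals: what comes out?

A: One set of structures, the saddle point and the minima on both sides as optimised at B3LYP-D3(BJ)/def2-SVP, gives a barrier in electronic energy above the reactant at its lowest located minimum in the gas phase of 10.6 kcal/mol at B3LYP-D3(BJ)/def2-SVP, 11.8 kcal/mol at B3LYP-D3(BJ)/def2-TZVP, 9.5 kcal/mol at M06-2X/def2-TZVP, 11.1 kcal/mol at ωB97X-D/def2-SVP and 10.4 kcal/mol at ωB97M-V/def2-TZVP.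

B: And measured against the level of the geometry itself?

A: Going from B3LYP-D3(BJ)/def2-SVP to B3LYP-D3(BJ)/def2-TZVP//B3LYP-D3(BJ)/def2-SVP, in electronic energy in the gas phase, raises the barrier, counted from the reactant at its lowest located minimum, by 1.2 kcal/mol. Then, going from B3LYP-D3(BJ)/def2-SVP to M06-2X/def2-TZVP//B3LYP-D3(BJ)/def2-SVP, in electronic energy in the gas phase, lowers the barrier, counted from the reactant at its lowest located minimum, by 1.1 kcal/mol. Finally, going from B3LYP-D3(BJ)/def2-SVP to ωB97X-D/def2-SVP//B3LYP-D3(BJ)/def2-SVP, in electronic energy in the gas phase, moves the barrier, counted from the reactant at its lowest located minimum, by 0.5 kcal/mol: the two values count as about the same.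

B: Where does the barrier go in the continuum media?

A: The barrier, counted from the reactant at its lowest located minimum, moves by 0.8 kcal/mol on the way from the gas phase into a conductor-like polarizable continuum model of acetonitrile, at B3LYP-D3(BJ)/def2-SVP, in electronic energy: the two values count as about the same. With the second model, the barrier, counted from the reactant at its lowest located minimum, moves by 0.4 kcal/mol on the way from the gas phase into the SMD (solvation model based on density) continuum model of acetonitrile, at B3LYP-D3(BJ)/def2-SVP, in electronic energy: the two values count as about the same.

B: And the other solvent?

A: The barrier, counted from the reactant at its lowest located minimum, moves by 0.4 kcal/mol on the way from the gas phase into a conductor-like polarizable continuum model of toluene, at B3LYP-D3(BJ)/def2-SVP, in electronic energy: the two values count as about the same. With the second model again, the barrier, counted from the reactant at its lowest located minimum, moves by 0.2 kcal/mol on the way from the gas phase into the SMD (solvation model based on density) continuum model of toluene, at B3LYP-D3(BJ)/def2-SVP, in electronic energy: the two values count as about the same.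

B: Where does the step lead?

A: The path ends at a reaction energy of -22.5 kcal/mol between the minima at the two ends of the path, in electronic energy at ωB97M-V/def2-TZVP//B3LYP-D3(BJ)/def2-SVP in the gas phase. The geometry's own level has a reaction energy of -24.4 kcal/mol between the minima at the two ends of the path, in electronic energy at B3LYP-D3(BJ)/def2-SVP in the gas phase. The step shows a reaction energy of -18.6 kcal/mol between the reactant and the product, each at its lowest located minimum, in electronic energy at ωB97M-V/def2-TZVP//B3LYP-D3(BJ)/def2-SVP in the gas phase. On the energy of the whole step, the blind forecast of -30.0 kcal/mol for the reaction energy in electronic energy between the reactant and the product, each at its lowest located minimum at ωB97M-V/def2-TZVP//B3LYP-D3(BJ)/def2-SVP in the gas phase lies 11.4 kcal/mol under the calculated value.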